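`c1(ccc(cc1)C#N)Cc1n2ccccc2[c:8]([C:6](=[O:1])[C:7]([NH:3][c:4]2c(ncc[cH:2]2)Cl)=[O:9])c1`

Start at the atoms around the axis. C7 carries the amide oxygen O9 and is bonded to the ketone carbon C6, whose oxygen is O1, and C6 in turn is bonded to C8 of the indolizine ring. On the other side, N3 carries H3 and is bonded to C4 of a pyridine ring, with a chlorine on the ring carbon beside C4. Here is the full molecule: `c1(ccc(cc1)C#N)Cc1n2ccccc2[c:8]([C:6](=[O:1])[C:7]([NH:3][c:4]2c(ncc[cH:2]2)Cl)=[O:9])c1`. The moving part is C7-N3, the bond between the amide carbon and its nitrogen. What happens here is a turn about the bond from carbon to nitrogen of an N-aryl amide. At the outset H3 stands on the side of O9, and at the finish C4 does. OrbMol v2 (a neural network potential) gave both energies and geometries.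

The forecaster had the kind of step, the drawing and a short note on the start, and no number. It took C7-N3 as the partial double bond of a secondary amide, and reasoned that the twist had to break the donation of the nitrogen lone pair into the carbonyl at C7. It judged the outset the unusual arrangement, with the aryl ring pushed toward C6, which cost steric strain, probably twisted the ring and lined up the amide dipoles poorly. At the finish it pictured the ring lying almost flat, its hydrogen at C2 touching O9 weakly, and H3 pointing toward O1 and sitting near the ring chlorine, gains that together put the finish clearly lower, by more than in a simple anilide. At the top it placed the lone pair perpendicular to the carbonyl system, with the ketone making C7 electron-poor and lifting the barrier, while the electron-poor chloropyridine ring competed for that lone pair and pulled the barrier down. It let that ring partly accept the lone pair at the top, counted the climb from the stable finish, and took the barrier from the strained outset as what remained. It also pictured the axis at the top as a near single bond between a carbonyl carbon and a nitrogen.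

Now the calculation, energies first. The scale is gas-phase electronic energy, from the first minimum. The path passes over a saddle point 12.0 kcal/mol above the start. The path began from a single starting conformer. The second minimum sits 7.9 kcal/mol below the first, which leaves a return barrier of 19.9 kcal/mol. Only one of the two paths over the top was followed.

Next comes the geometry, starting on the axis itself. At the top C7-N3 stands at 1.43 Å; it is 1.37 Å at the outset and 1.35 Å at the finish. The sum of the three bond angles at N3 moves from 360° through about 335° at the top to 360°. At the top H3 and C4 straddle the carbonyl plane and lean away from O9, and the dihedral angle O9-C7-N3-H3 reads 117° at the top, against about 10° at the outset and about 180° at the finish. The torsion O9-C7-N3-C4 is about -175° at the outset, -117° at the top and about 0° at the finish.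

Then the neighbouring bonds go into the notes. C6-C7 turns as well on the way: at the outset the twist about C6-C7 (zero when flat) is about 55°, at the top about 30°, at the finish about 5°. The departure from flat about N3-C4 moves from about 40° at the outset to about 35° at the top and to about 5° at the finish. At the outset C7-C6 is 1.54 Å, at the top 1.55 Å, at the finish 1.55 Å. Worth logging too is a contact across the dicarbonyl unit. H3···O1 is 3.8 Å at the outset, 2.6 Å at the top and 2.1 Å at the finish.

Before scoring, a note on the reference behind these numbers. OrbMol v2 mimics ωB97M-V in def2-TZVPD. Time for the verdicts, energies first and the axis last. On the barrier the forecaster gave 11.0 kcal/mol, which is 1.0 kcal/mol too low. On end minus start the forecaster offered -6.5 kcal/mol, which is 1.4 kcal/mol too high. For the axis at the saddle point the guess, 1.43 Å, equals what was computed.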